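We begin with the bonds that form and break, and we put the whole step on the board: `[Ni:2]([Br:1])([C@H:3](C(=O)OC)[CH2:6]c1cccc(c1-c1ccc2c(c1)[nH]c([nH]2)=O)Cl)<-[P:4](C(C)C)(C(C)C)C(C)C>>[NiH:2]<-1([Br:1])(<-[CH:3](=[CH:6]1c1cccc(c1-c1cc2c(cc1)[nH]c([nH]2)=O)Cl)C(OC)=O)<-[P:4](C(C)C)(C(C)C)C(C)C`. By the drawing, Ni2-H6 forms while C6-H6 breaks; C6 joins Ni2 as part of the bound alkene. As drawn, the step is a beta-hydride elimination at nickel. Arrows in the drawing mark atoms through which ligands lend electrons to the metal, and neighbouring carbons with arrows are held side-on as one unit. Behind energies and structures stands a neural network potential, OrbMol v2. Let us read the metal first. In the starting complex Ni2 holds triisopropylphosphine and bromide. Beside them sits C3, which carries a methyl ester and its own hydrogen and is bonded to C6. C6 carries a benzene ring, the ring carbon next to that attachment bears a benzimidazolone through its own benzene ring, and the carbon after that one bears a chlorine. At the start H6 and C6 are held by Ni2 in an agostic contact, which the drawing omits. Counting that contact, Ni2, C3, C6 and H6 form a four-membered ring on the board. At the end of the step, the former H6 sits on Ni2 together with Br1 and P4, and C3 and C6 are joined as the alkene, with the methyl ester on C3 and the benzene ring on C6. The bound alkene ends with its two groups on opposite sides of the double bond. On Ni2, C3 lies opposite P4 at the start and the former H6 opposite Br1 at the end; rearranged forms were not examined.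

The forecaster saw the drawing, the kind of step, the method and a note on the starting form, and no number. The forecaster read the start as already well advanced along the path, with the carbon-hydrogen bond stretched and donating into the empty site on a low-coordinate, electron-poor metal. Only a short motion within the four-membered ring of Ni2, C3, C6 and H6 remained, so it looked for a small barrier, though one that would not vanish, as the same contact also stabilised the reference minimum. The forecaster reasoned that the ester on C3 made that carbon a weaker donor and the emerging alkene electron-poor and able to accept back-donation, and that the aryl group on C6 added conjugation to the new double bond. Against this, it judged that the crowded aryl ring, with its chlorine and bicyclic urea, had to turn into the alkene plane near the bulky phosphine, at some cost in strain. It also reasoned that bromide could donate from its lone pairs, which helped the metal tolerate the hydride, yet it expected hydride and alkene still to sit in a strained arrangement afterwards. Trading a carbon-hydrogen bond and a carbon-metal sigma bond for a metal hydride and a pi bond pointed to a mildly uphill product, and it pictured Ni2-H6 at the transition state as almost formed, only slightly longer than a finished hydride bond.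

Now we turn to the calculation and start with the hydrogen that moves. All three points were computed with paired spins, as a singlet. C6-H6 is 1.21 Å in the first minimum, and in the first minimum Ni2-C6 measures 2.12 Å. We follow H6 onto the nickel. Ni2-H6 passes from 1.61 Å through 1.43 Å at the saddle to 1.44 Å. For Ni2-H6 at the transition state the guess stood at 1.49 Å, 0.06 Å too long. We turn to the carbon chain and its tie to the metal. In the first minimum Ni2-C3 is 1.92 Å, at the saddle point 2.05 Å, and in the first minimum C3-C6 is 1.48 Å, at the saddle point 1.39 Å, in the second minimum 1.37 Å. Around the metal we note the phosphorus and the bromide as well. Ni2-P4 passes from 2.28 Å through 2.18 Å at the saddle to 2.15 Å, and Ni2-Br1 runs from 2.30 Å through 2.35 Å in the transition structure to 2.37 Å. The saddle-point length of C6-H6 is left out, as the method fixes it less well. OrbMol v2 approximates ωB97M-V/def2-TZVPD; a small network taught at that level on like steps corrected the electronic energies. Now we come to the energies. The zero is the starting minimum, in gas-phase electronic energy. We find a 5.6 kcal/mol barrier. One starting conformer stands behind the barrier. The guess of 7.0 kcal/mol for the barrier turned out 1.4 kcal/mol too high. The second minimum sits 3.2 kcal/mol above the first, and for end minus start the forecast came to 4.0 kcal/mol, 0.8 kcal/mol too high. We add our cautions at the foot of the board. One barrier of the step, forward or back, lies near the error of the method. The electronic energies hold no zero-point energy, while a hydrogen moves in this step. Only this one step of the cycle was calculated.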